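What exactly do we mean by "the barrier" of this step?

Start with what sits around the reacting atoms in `CC(C)(C)O[C@@H:4](C)[C:7](=O)[N:6]=[N+:5]=[N-:8]>>CC(C)(C)O[C@@H:4](C)[N:6]=[C:7]=O.[N:5]#[N:8]`. On the left, C4 carries a hydrogen, a methyl group and a tert-butoxy group bound through its oxygen, and it is joined to the carbonyl carbon C7. C7 bears the azide chain, which runs from N6 to N5 and then to N8. On the right, C4 is bound to N6, and N5 and N8 have left as dinitrogen. The C4-N6 bond forms, C4-C7 breaks and N6-N5 breaks in the same step, C7-N6 gains double-bond character, and N5-N8 goes from a double to a triple bond.

As drawn, from left to right, this step is a Curtius rearrangement.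

The forecaster reasoned that the oxygen on C4 would donate through its lone pairs. It expected this to ease the partial positive charge at C4 in a bridging transition state. It expected a barrier somewhat under that of a plain alkyl group, since the methyl group should help a little as well. The forecaster argued that the triple bond of free dinitrogen and the strong double bonds of the isocyanate should outweigh the bonds given up. It expected the step to run downhill. It assumed that the tert-butoxy and methyl groups would change little in that balance.

Before any number, we need the convention: unless something else is named, an energy here is an electronic energy at ωB97M-V/def2-TZVP on geometries from B3LYP-D3(BJ)/def2-SVP in the gas phase, and a barrier is counted from the reactant at its lowest located minimum.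

Now the climb itself. The calculation finds a 27.8 kcal/mol barrier in electronic energy above the reactant at its lowest located minimum at ωB97M-V/def2-TZVP//B3LYP-D3(BJ)/def2-SVP in the gas phase. The blind forecast of 26.0 kcal/mol for the barrier in electronic energy above the reactant at its lowest located minimum at ωB97M-V/def2-TZVP//B3LYP-D3(BJ)/def2-SVP in the gas phase lies 1.8 kcal/mol under the calculated value and counts as a hit.

That is one kind of energy among several, so let us go through the others in order. Zero-point energy is the vibrational energy that a molecule keeps even at absolute zero. With that term included, the step shows a 25.0 kcal/mol barrier in electronic energy with zero-point energy above the reactant at its lowest located minimum at ωB97M-V/def2-TZVP//B3LYP-D3(BJ)/def2-SVP in the gas phase. Enthalpy comes next, with a 25.5 kcal/mol barrier in enthalpy above the reactant at its lowest located minimum at ωB97M-V/def2-TZVP//B3LYP-D3(BJ)/def2-SVP in the gas phase. Free energy then gives a 24.0 kcal/mol barrier in free energy (harmonic, 1 atm) above the reactant at its lowest located minimum at ωB97M-V/def2-TZVP//B3LYP-D3(BJ)/def2-SVP in the gas phase. The treatment of the low modes brings a 24.3 kcal/mol barrier in free energy (low modes after Grimme, 1 atm) above the reactant at its lowest located minimum at ωB97M-V/def2-TZVP//B3LYP-D3(BJ)/def2-SVP in the gas phase. The last choice is the standard state, which brings a 24.0 kcal/mol barrier in free energy (harmonic, 1 M) above the reactant at its lowest located minimum at ωB97M-V/def2-TZVP//B3LYP-D3(BJ)/def2-SVP in the gas phase and, with the low modes treated as before, a 24.3 kcal/mol barrier in free energy (low modes after Grimme, 1 M) above the reactant at its lowest located minimum at ωB97M-V/def2-TZVP//B3LYP-D3(BJ)/def2-SVP in the gas phase.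

Then there is the starting point of the count. The path begins at a minimum of its own, and from there the calculation has a 27.8 kcal/mol barrier in electronic energy above the minimum at the reactant end of the path at ωB97M-V/def2-TZVP//B3LYP-D3(BJ)/def2-SVP in the gas phase.

Finally, consider where the step leads. The path ends with a reaction energy in electronic energy between the minima at the two ends of the path at ωB97M-V/def2-TZVP//B3LYP-D3(BJ)/def2-SVP in the gas phase that comes to -60.4 kcal/mol. The geometry method gives a reaction energy in electronic energy between the minima at the two ends of the path at B3LYP-D3(BJ)/def2-SVP in the gas phase that comes to -52.2 kcal/mol. The separated molecules give a reaction energy in electronic energy between the separate, relaxed molecules of the two sides at ωB97M-V/def2-TZVP//B3LYP-D3(BJ)/def2-SVP in the gas phase that comes to -59.0 kcal/mol. The blind forecast of -40.0 kcal/mol for the reaction energy in electronic energy between the separate, relaxed molecules of the two sides at ωB97M-V/def2-TZVP//B3LYP-D3(BJ)/def2-SVP in the gas phase lies 19.0 kcal/mol over the calculated value.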